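The four-membered ring of `C[C@@H:9]1[C:2](=O)[CH:7]=[C:6]1c1ccccc1Cl` carries a methyl group and a hydrogen on C9, a ketone carbonyl at C2, a lone hydrogen on C7 and a chlorophenyl group on C6, with the chlorine on the aryl carbon next to the point of attachment. C6 and C7 share the ring double bond, and C9 is the ring carbon joined to both C2 and C6. The whole change, with the reacting atoms labelled, is `C[C@@H:9]1[C:2](=O)[CH:7]=[C:6]1c1ccccc1Cl>>C/[CH:9]=[C:6](\c1ccccc1Cl)[CH:7]=[C:2]=O`. As drawn, from left to right, this step is an electrocyclic ring opening of a cyclobutenone to a vinylketene. Reading across the arrow, C2-C9 breaks, C2-C7 rises to a double bond, C6-C9 rises to a double bond, and C7-C6 drops to a single bond. The oxygen stays on C2, the methyl group stays on C9 and the aryl group stays on C6.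

The forecaster reasoned that the methyl group on C9 would help at the breaking bond. It expected that help to take something off the barrier. The forecaster judged that a ketene would be less stable than the ring carbonyl. It reasoned that the twisted aryl conjugation would not make up for that loss, and that the step should end mildly uphill.

That leaves two questions for a chemist: how high the climb is, and where the step ends. Barriers are counted from the reactant at its lowest located minimum; unless something else is named they are given in electronic energy, in the gas phase, at ωB97M-V/def2-TZVP//B3LYP-D3(BJ)/def2-SVP. For the climb itself, the calculation has a barrier in electronic energy above the reactant at its lowest located minimum at ωB97M-V/def2-TZVP//B3LYP-D3(BJ)/def2-SVP in the gas phase that comes to 28.4 kcal/mol. On the height of that climb, the blind forecast of 28.0 kcal/mol for the barrier in electronic energy above the reactant at its lowest located minimum at ωB97M-V/def2-TZVP//B3LYP-D3(BJ)/def2-SVP in the gas phase lies 0.4 kcal/mol under the calculated value and counts as a hit.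

A bare electronic energy is one way to quote this saddle point, and the structure stays the same in every number that comes next. Zero-point energy comes in first, with a barrier in electronic energy with zero-point energy above the reactant at its lowest located minimum at ωB97M-V/def2-TZVP//B3LYP-D3(BJ)/def2-SVP in the gas phase that comes to 26.4 kcal/mol. Enthalpy shows a barrier in enthalpy above the reactant at its lowest located minimum at ωB97M-V/def2-TZVP//B3LYP-D3(BJ)/def2-SVP in the gas phase that comes to 26.5 kcal/mol. Free energy then enters with a barrier in free energy (harmonic, 1 atm) above the reactant at its lowest located minimum at ωB97M-V/def2-TZVP//B3LYP-D3(BJ)/def2-SVP in the gas phase that comes to 26.4 kcal/mol. The low-mode treatment gives a barrier in free energy (low modes after Grimme, 1 atm) above the reactant at its lowest located minimum at ωB97M-V/def2-TZVP//B3LYP-D3(BJ)/def2-SVP in the gas phase that comes to 26.3 kcal/mol. The standard state of a free energy for a dissolved species is the fixed concentration at which that species is counted, in place of a fixed gas pressure. Switching to that standard state gives a barrier in free energy (harmonic, 1 M) above the reactant at its lowest located minimum at ωB97M-V/def2-TZVP//B3LYP-D3(BJ)/def2-SVP in the gas phase that comes to 26.4 kcal/mol. Its low-mode counterpart is a barrier in free energy (low modes after Grimme, 1 M) above the reactant at its lowest located minimum at ωB97M-V/def2-TZVP//B3LYP-D3(BJ)/def2-SVP in the gas phase that comes to 26.3 kcal/mol.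

The count can also start somewhere else. The path has a minimum of its own at the reactant end, and from there the calculation has a barrier in electronic energy above the minimum at the reactant end of the path at ωB97M-V/def2-TZVP//B3LYP-D3(BJ)/def2-SVP in the gas phase that comes to 27.8 kcal/mol.

Concerning where the step ends, the blind forecast of 4.0 kcal/mol for the reaction energy in electronic energy between the separate, relaxed molecules of the two sides at ωB97M-V/def2-TZVP//B3LYP-D3(BJ)/def2-SVP in the gas phase lies 3.4 kcal/mol over the calculated value. This step has a 0.6 kcal/mol reaction energy in electronic energy between the separate, relaxed molecules of the two sides at ωB97M-V/def2-TZVP//B3LYP-D3(BJ)/def2-SVP in the gas phase. The path has a 1.8 kcal/mol reaction energy in electronic energy between the minima at the two ends of the path at ωB97M-V/def2-TZVP//B3LYP-D3(BJ)/def2-SVP in the gas phase. The same path has a 1.4 kcal/mol reaction energy in electronic energy between the minima at the two ends of the path at B3LYP-D3(BJ)/def2-SVP in the gas phase.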